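A student asks: when these two molecules meet, which alkyne carbon ends up on which end of the ring compound, and what does each way round look like?

Start with the drawings. The first molecule is `O=C1CC[N+:2](=[CH2:4])[N-:8]1`. Its ring holds a carbonyl group, two methylene groups and two nitrogens. N8 carries the formal negative charge and sits directly beside the carbonyl carbon. Its neighbour N2 carries the formal positive charge and is double-bonded to C4, a methylene end outside the ring. The second molecule is `CC(=O)OC[C:3]#[C:1]C`. Its triple bond joins C1 and C3. C1 bears a methyl group. C3 bears an acetoxymethyl group, with the ester oxygen one carbon away from the alkyne.

The reacting ends are C4 and N8 on one side, C1 and C3 on the other. They can pair in two ways. Path 2 is drawn as `O=C1CC[N+:2](=[CH2:4])[N-:8]1.CC(=O)OC[C:3]#[C:1]C>>CC(=O)OC[C:3]1=[C:1](C)[N:8]2C(=O)CC[N:2]2[CH2:4]1`. In it C4-C3 and N8-C1 form, placing the methyl-bearing carbon on the nitrogen and the acetoxymethyl-bearing carbon on the methylene end. Path 1 is drawn as `O=C1CC[N+:2](=[CH2:4])[N-:8]1.CC(=O)OC[C:3]#[C:1]C>>CC(=O)OC[C:3]1=[C:1](C)[CH2:4][N:2]2CCC(=O)[N:8]21`. In it C4-C1 and N8-C3 form, with the two alkyne carbons exchanged. On both paths C4-N2 drops to a single bond, and the triple bond between C1 and C3 becomes a double bond in the new ring.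

What could tell the two apart before any calculation? The forecaster reasoned that the acetoxymethyl group would withdraw weakly through its bonds. It reasoned that C3 would then be slightly the more electrophilic alkyne carbon, which is probably mistaken, as such a group usually makes the far carbon, C1, the more electrophilic one; from its premise the forecaster inferred that N8 would lean toward C3 on path 1. The forecaster judged that this effect would be faint across a methylene group. The forecaster argued that the two substituents would differ noticeably in size, and that this would weigh more. It thought that N8 would be the tight end of the pair and C4 the open one. It reasoned that path 1 would push the acetoxymethyl group against the ring and its carbonyl, while path 2 would send only the methyl group toward N8. The forecaster expected that path 2 would have the lower barrier.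

Unless something else is named, barriers are counted from the separated molecules and given in electronic energy, in the gas phase, at ωB97M-V/def2-TZVP//B3LYP-D3(BJ)/def2-SVP. Now the two barriers. The blind forecast that path 2 would have the lower barrier does not hold: the barrier in electronic energy above the separated molecules at ωB97M-V/def2-TZVP//B3LYP-D3(BJ)/def2-SVP in the gas phase on path 1, 7.8 kcal/mol, and that on path 2, 7.6 kcal/mol, are about the same. Written as a gap, the barrier in electronic energy above the separated molecules at ωB97M-V/def2-TZVP//B3LYP-D3(BJ)/def2-SVP in the gas phase of path 2 and that of path 1 lie 0.2 kcal/mol apart, which counts as about the same. Path 2 and path 1 lie too close to name a winner. The level that supplied the geometries has its own pair of barriers: the barrier in electronic energy above the separated molecules at B3LYP-D3(BJ)/def2-SVP in the gas phase on path 1, 2.0 kcal/mol, and that on path 2, 1.9 kcal/mol, are about the same.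

Next, what do the two transition states look like? Bond orders are Wiberg bond orders in the IAO basis, at B3LYP-D3(BJ)/def2-SVP. The transition state is early in both paths. Take the two new bonds of path 2 at its saddle point: C4-C3 has covered 36% of the way to its product bond order at the transition state of path 2, and N8-C1 has covered 20% of the way to its product bond order. The two forming bonds have made 28% of their change in bond order on average, and this structure has a synchronicity of 0.72 at the transition state of path 2.

Now the matching bonds of path 1: C4-C1 has covered 35% of the way to its product bond order at the transition state of path 1, and N8-C3 has covered 22% of the way to its product bond order. The two forming bonds have made 29% of their change in bond order on average, and this structure has a synchronicity of 0.77 at the transition state of path 1. Side by side, the mean share of their change in bond order that the two forming bonds have made at the transition state of path 1, 29%, and that at the transition state of path 2, 28%, are about the same.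

That leaves the two products drawn above, where each path ends. The reaction energy in electronic energy between the separate, relaxed molecules of the two sides at ωB97M-V/def2-TZVP//B3LYP-D3(BJ)/def2-SVP in the gas phase on path 1, -60.4 kcal/mol, is higher than that on path 2, -61.7 kcal/mol.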